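`C[C:5]#[CH:6].c1cc([S:2][OH:7])ccn1>>C[C:5](=[CH2:6])[S@:2](c1ccncc1)=[O:7]`

`C[C:5]#[CH:6].COc1ccc([S:2][OH:7])cc1>>COc1ccc([S@@:2]([C:5](C)=[CH2:6])=[O:7])cc1`

The pair shown is made of two reactions of a single class: each time, from left to right as drawn, a syn addition of a sulfenic acid to an alkyne over five centres, giving the vinyl sulfoxide.

Single change between the two: the group on S2, which is 4-pyridyl in the 4-pyridyl member and 4-methoxyphenyl in the 4-methoxyphenyl member. Left-hand side, for both members: two molecules. One is the terminal alkyne, with a methyl group on C5, a hydrogen on C6 and a triple bond between C5 and C6. The other is the sulfenic acid, where S2 carries the varied group and O7, and O7 carries H7. Right-hand side: one molecule, the vinyl sulfoxide. New bonds there are C5-S2 and C6-H7. O7-H7 is lost. C6-C5 is drawn double on the right, and C6 is a methylene end with the former H7 as one of its two hydrogens. The sulfur-oxygen bond is drawn double on the right as well. The varied group is bound directly to S2 on both sides, through a ring carbon, and S2 is an atom whose bonds change. The point of difference inside that group lies further off, across the ring from that carbon: a ring nitrogen in the 4-pyridyl member, a carbon bearing the methoxy group in the 4-methoxyphenyl member.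

Neither the kind of energy nor the medium changes: each number is an electronic reaction energy in the gas phase; for both members the reaction energy is taken between the separate, relaxed molecules of the two sides, right-hand side less left-hand side; which member has the lower, that is the more negative, reaction energy is said only for differences above 1.0 kcal/mol; the structures of reactants and products were optimised once, at B3LYP-D3(BJ)/def2-SVP, and both levels use them.

For the reaction energy at M06-2X/def2-TZVP the calculation returns -24.1 kcal/mol for the 4-pyridyl member and -27.1 kcal/mol for the 4-methoxyphenyl member; the 4-methoxyphenyl member's reaction energy is the lower of the two, by 3.0 kcal/mol.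

Taken at ωB97M-V/def2-TZVP, the reaction energy is -27.6 kcal/mol in the 4-pyridyl member's case and -30.5 kcal/mol in the 4-methoxyphenyl member's: the 4-methoxyphenyl member is lower in reaction energy by 2.9 kcal/mol.

On paper, the 4-methoxyphenyl member's reaction forwards and the 4-pyridyl member's backwards add up to an exchange, whose energy is the 4-methoxyphenyl member's reaction energy less the 4-pyridyl member's.

Putting ωB97M-V/def2-TZVP in place of M06-2X/def2-TZVP shifts the 4-pyridyl member's reaction energy by -3.5 kcal/mol and the 4-methoxyphenyl member's by -3.4 kcal/mol; with its sign, the difference is -3.0 kcal/mol before and -2.9 kcal/mol after the change, 0.1 kcal/mol apart.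

For this class the count runs over 279 pairs, which draw on 200 reactions: a pair's difference changes by a median of 0.2 kcal/mol, against 2.9 kcal/mol for a reaction energy alone, both as sizes; in eight pairs out of ten the change is 0.7 kcal/mol or less; a lower member can be named at M06-2X/def2-TZVP in 184 pairs: at ωB97M-V/def2-TZVP the same member is lower in 170, the other in none, and the call is too close in 14; this pair is one of the pairs counted for the class.

In the case of one more pair from this class, the difference at M06-2X/def2-TZVP is kept as the estimate at ωB97M-V/def2-TZVP, with 0.7 kcal/mol either way covering eight cases out of ten; in 170 of the 184 ranked pairs the lower member stays the same; for a single reaction energy the median shift is 2.9 kcal/mol: at least twice a difference's 0.2 kcal/mol; agreement between the two settings is counted; the accuracy of either level is a separate matter.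

The rule, applied to this pair, misses by 0.1 kcal/mol, within the 0.7 kcal/mol allowed; and the 4-methoxyphenyl member keeps the lower reaction energy from M06-2X/def2-TZVP to ωB97M-V/def2-TZVP.

How often such an estimate holds was counted on some computed cases of the class; for further cases it may hold less often.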